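Draw `CC/[C:9](=[N:6]\C)[O:5][C:3](C)=O` and walk along the reacting atoms. C3 is the carbonyl carbon of an acetyl group, and it hangs on O5. O5 is joined to C9, and C9 carries a double bond to N6, which bears a methyl group. C9 also holds an ethyl group. The whole change is drawn in `CC/[C:9](=[N:6]\C)[O:5][C:3](C)=O>>CC[C:9]([N:6](C)[C:3](C)=O)=[O:5]`.

The acetyl group moves from oxygen to nitrogen. N6-C3 forms and O5-C3 breaks. C9-O5 rises to a double bond and C9-N6 drops to a single bond. The product has two carbonyl groups on N6, and N6 keeps its methyl group. All four compounds in this series make this same move, with the same atom labels.

What differs is the group on C9. It sits on the carbon between O5 and N6, and C3 lies two bonds away from C9 through O5. The ethyl compound stands alone, with a carbon chain on C9. The other three form one family, with a benzene ring on C9 and a group para to that bond. They are `C/N=C(/OC(C)=O)c1ccc(C(F)(F)F)cc1` with a trifluoromethyl group, `C/N=C(/OC(C)=O)c1ccc([N+](=O)[O-])cc1` with a nitro group and `C/N=C(/OC(C)=O)c1ccc(C#N)cc1` with a cyano group. Within the family, the para group is the one thing that changes.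

A chemist planning to make one of these has a plain question. How high is the climb for the acetyl group, and does changing the group on C9 move it? For the numbers that follow, energies are given in electronic energy at ωB97M-V/def2-TZVP//B3LYP-D3(BJ)/def2-SVP in the gas phase, unless something else is named, and a barrier is counted from the reactant at its lowest located minimum.

Set the carbon chain against the trifluoromethyl ring: the barrier in electronic energy above the reactant at its lowest located minimum at ωB97M-V/def2-TZVP//B3LYP-D3(BJ)/def2-SVP in the gas phase for the ethyl member, 19.7 kcal/mol, and that for the 4-(trifluoromethyl)phenyl member, 20.3 kcal/mol, are about the same. Then put the two remaining rings side by side: the barrier in electronic energy above the reactant at its lowest located minimum at ωB97M-V/def2-TZVP//B3LYP-D3(BJ)/def2-SVP in the gas phase for the 4-nitrophenyl member, 21.2 kcal/mol, and that for the 4-cyanophenyl member, 20.4 kcal/mol, are about the same. Over all four compounds, the calculation finds a range of 1.5 kcal/mol between the lowest and the highest value of the barrier in electronic energy above the reactant at its lowest located minimum at ωB97M-V/def2-TZVP//B3LYP-D3(BJ)/def2-SVP in the gas phase in the series.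

Next comes one quantity to read beside the barrier, the reaction energy. How much energy separates each reactant from its product? In rising order of the reaction energy in electronic energy between the separate, relaxed molecules of the two sides at ωB97M-V/def2-TZVP//B3LYP-D3(BJ)/def2-SVP in the gas phase: the ethyl member, -17.2 kcal/mol; the 4-(trifluoromethyl)phenyl member, -15.6 kcal/mol, and the 4-cyanophenyl member, -15.4 kcal/mol, and the 4-nitrophenyl member, -15.2 kcal/mol, about the same.

Now the transition state itself. Where does it stand between reactant and product, and how far have the two bonds at C3 changed there? To read those changes, note that charges are IAO charges and bond orders are Wiberg bond orders in the IAO basis, at B3LYP-D3(BJ)/def2-SVP. The transition state is central in all four members.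

Take the nitrogen side, where the new bond is being made. Here N6-C3 stands at 39% of its change in bond order at the transition state of the ethyl member, and N6-C3 stands at 38% of its change in bond order at the transition state of the 4-(trifluoromethyl)phenyl member. Among the other two rings, N6-C3 stands at 38% of its change in bond order at the transition state of the 4-nitrophenyl member, and N6-C3 stands at 38% of its change in bond order at the transition state of the 4-cyanophenyl member.

The oxygen side comes next, where the acetyl group is letting go. Here O5-C3 stands at 51% of its change in bond order at the transition state of the ethyl member, and O5-C3 stands at 50% of its change in bond order at the transition state of the 4-(trifluoromethyl)phenyl member. Among the other two rings, O5-C3 stands at 52% of its change in bond order at the transition state of the 4-nitrophenyl member, and O5-C3 stands at 50% of its change in bond order at the transition state of the 4-cyanophenyl member.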